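The forecaster in this case could see the structures, the bonds that change, the level and the medium, and it could see no number from the calculation. The step as drawn is `C[n:1]1[n:8][n:2][c:9](-c2ccc(-c3ccco3)cc2)[n:7]1>>C[N-:1][N+:7]#[C:9]c1ccc(-c2ccco2)cc1.[N:8]#[N:2]`. As drawn, from left to right, this step is a loss of dinitrogen from a 2,5-disubstituted tetrazole to a nitrile imine. The reactant is built on a five-membered ring of one carbon and four nitrogen atoms. Around the ring the atoms run N1, N8, N2, C9, N7 and back to N1. A methyl group stands on N1, and C9 carries a benzene ring with a furan ring at its para position. Two bonds break, C9-N2 and N1-N8. N8 and N2 leave as dinitrogen, and N1, N7 and C9 remain as a chain carrying the methyl and the aryl group. The drawing settles this much. It leaves open how high the climb is, how far the two bonds stretch, and what the transition state looks like.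

No bond forms in this step, and the forecaster reasoned that the climb would be paid for by the lost stabilization of the ring and the build-up of a high-energy dipole. It expected the strong dinitrogen bond to be the only payback. The forecaster inferred a figure for the barrier from this balance. On the geometry, the forecaster reasoned that nitrogen-nitrogen single bonds were intrinsically weaker than carbon-nitrogen bonds. It expected lone-pair repulsion to weaken N1-N8 as well. Each of the two breaking bonds should then reach its own distance at the transition state. The forecaster reasoned that the step would be uphill in enthalpy and that its transition state would resemble the products. It expected a late saddle point, with both bonds largely severed and the dinitrogen fragment nearly formed.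

For the energies, energies are given in enthalpy at M06-2X/def2-TZVP//B3LYP-D3(BJ)/def2-SVP in the gas phase, unless something else is named, and a barrier is counted from the reactant at its lowest located minimum. For the whole step the calculation returns a reaction energy of 21.8 kcal/mol in enthalpy between the separate, relaxed molecules of the two sides at M06-2X/def2-TZVP//B3LYP-D3(BJ)/def2-SVP in the gas phase. The climb to the saddle point comes out as a 47.5 kcal/mol barrier in enthalpy above the reactant at its lowest located minimum at M06-2X/def2-TZVP//B3LYP-D3(BJ)/def2-SVP in the gas phase. The blind forecast of 42.0 kcal/mol for the barrier in enthalpy above the reactant at its lowest located minimum at M06-2X/def2-TZVP//B3LYP-D3(BJ)/def2-SVP in the gas phase came out 5.5 kcal/mol too low.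

The geometry comes next. The located structure has a single imaginary frequency of 409i cm-1, and the path has a single stage. The drawn ring starts with C9-N2 at 1.36 Å at the reactant end of the path. The optimised transition state has C9-N2 at 1.83 Å at the transition state. The forecast of 1.98 Å for C9-N2 came out 0.15 Å too long, which counts as a hit. For the other breaking bond, the reactant end has N1-N8 at 1.33 Å at the reactant end of the path, and the transition state has N1-N8 at 2.15 Å at the transition state. The forecast of 2.10 Å for N1-N8 came out 0.05 Å too short, which counts as a hit. The imaginary mode divides the motion unevenly: of the stretching of the two breaking bonds in the imaginary mode, C9-N2 makes up 79%.

Electronic structure is the last question, and it needs its terms defined: bond orders are Wiberg bond orders in the IAO basis and charges are IAO charges, at B3LYP-D3(BJ)/def2-SVP. A look at the ring nitrogens gives 0.15 e on N1 at the reactant end of the path, and then -0.17 e on N1 at the transition state. On the opposite side of the ring, the same two points give -0.22 e on N2 at the reactant end of the path and -0.07 e on N2 at the transition state. The breaking bonds stand at a bond order of 0.50 for C9-N2 and a bond order of 0.33 for N1-N8. Among the bonds that stay, the calculation has a bond order of 1.85 for C9-N7 and a bond order of 2.52 for N8-N2. Measured against the whole path, C9-N2 has made 63% of its change in bond order, and N1-N8 has made 75% of its change in bond order. The two breaking bonds have made 69% of their change in bond order on average. As for the look of the transition state, the blind forecast that the transition state would be late holds: the saddle point is late.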